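`C/[N+:2]([CH2-:1])=[CH:3]/[C:8](C)=[O:9].Br[C:6]#[CH:4]`

We have two bonds to make on this board, C3-C4 and C1-C6, and the drawing shows no atom leaving, so let us write the whole step out: `C/[N+:2]([CH2-:1])=[CH:3]/[C:8](C)=[O:9].Br[C:6]#[CH:4]>>C[N:2]1[CH2:1][C:6](Br)=[CH:4][C@H:3]1[C:8](C)=[O:9]`. The step drawn here, read from left to right, is a 1,3-dipolar cycloaddition of an azomethine ylide to an alkyne.

Let us read the left side slowly. C1 is a methylene end with a formal negative charge, and it sits on N2, which carries a formal positive charge and a methyl group. N2 is doubly bonded to C3. C3 holds one hydrogen and the acetyl group, attached through C8, with O9 as its carbonyl oxygen. In the partner `[CH:4]#[C:6]Br`, C6 bears the bromine and C4 bears a hydrogen, and C4-C6 is drawn as a triple bond.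

Now the right side. Walking round the ring from N2, we meet C1, C6, C4, C3 and then N2 again. The drawn product has a five-membered ring. The bromine stays on C6, the methyl group stays on N2, the acetyl group stays on C3, N2-C3 is drawn as a single bond, and C4-C6 is drawn as a double bond. The formal charges on C1 and N2 are gone from the drawing, which also fixes one configuration at C3.

With the atoms in place, we walk from the reactant end of the path toward the product end, and we need our terms on the board. The setting, unless another is named: electronic energy, B3LYP-D3(BJ)/def2-SVP, the gas phase, with a barrier measured from the complex of the two partners. Also, bond orders are Wiberg bond orders in the IAO basis.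

Where does the transition state lie on the way? 25% of the stretch of the path in which the bonds change lies before the transition state. How far have the two forming bonds come at the transition state? The two forming bonds have made 20% of their change in bond order at the transition state, on average: by that measure (under 40% early, over 60% late) it is early; where it lies on the way, in per cent of the stretch, is another measure. We turn to the atom pairs C3 and C4, and C1 and C6. 25% of the way along the stretch of the path in which the bonds change, the electronic energy at B3LYP-D3(BJ)/def2-SVP in the gas phase lies 9.1 kcal/mol above the complex of the two partners; C3-C4 measures 2.60 Å (bond order 0.17), C1-C6 measures 2.36 Å (0.24).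

How high is the barrier for this step? The computed climb comes out as a barrier of 9.1 kcal/mol above the complex of the two partners, in electronic energy at B3LYP-D3(BJ)/def2-SVP in the gas phase. Right beside it stands a barrier of 10.9 kcal/mol above the complex of the two partners, in electronic energy at ωB97M-V/def2-TZVP//B3LYP-D3(BJ)/def2-SVP in the gas phase. The path has a single stage.

We keep walking and return to the same atoms, C3 and C4, and C1 and C6. 99% of the way along the stretch of the path in which the bonds change, the electronic energy at B3LYP-D3(BJ)/def2-SVP in the gas phase lies 52.9 kcal/mol below the complex of the two partners; C3-C4 measures 1.63 Å (bond order 0.92), C1-C6 measures 1.52 Å (0.99). At 99% of that stretch the path is not yet at its end: the energy there lies 12.2 kcal/mol above the minimum at the product end of the path. The whole step comes to a reaction energy of -65.1 kcal/mol between the minima at the two ends of the path, in electronic energy at B3LYP-D3(BJ)/def2-SVP in the gas phase.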